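`CO[C@H:6]1[CH2:3][CH:5]=[N:1]1`

A methoxy group sits on C6 of `CO[C@H:6]1[CH2:3][CH:5]=[N:1]1`, and it is the one group on the molecule other than hydrogen. Its oxygen is bonded straight to C6, which also carries one hydrogen and is drawn as a stereocentre. The neighbours of C6 are N1 and the methylene carbon C3. C5 carries one hydrogen and stands between C3 and N1, and N1 has its two ring bonds and nothing else, one of them the drawn double bond to C5.

The molecule is a four-membered ring of three carbons and one nitrogen. Going round it, the atoms run C6, C3, C5, N1 and back to C6.

In this step the ring opens between its two saturated carbons: C3-C6 breaks, C3-C5 rises to a double bond, N1-C6 rises to a double bond, and C5-N1 drops to a single bond. All hydrogens stay where they are: C3 keeps two, C5 keeps one and C6 keeps one.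

The product is `CO/[CH:6]=[N:1]\[CH:5]=[CH2:3]`, an open chain of C3, C5, N1 and C6 in that order. C3 ends up as the methylene end of a vinyl group, and C5 is the carbon of that vinyl group bonded to N1. The methoxy group stays on C6, beside its one hydrogen, and C6 is drawn as a stereocentre no longer. As drawn, the methoxy group and the vinyl group lie on the same side of the new carbon-nitrogen double bond.

44 reactions that we have computed ourselves make up a card of this reaction's class: each, as drawn, a four-electron ring opening of a 1-azetine, each with a path that joins its two ends; all of them are computed here along the path that forms the new carbon-nitrogen double bond in the (Z) form, and start from a 1-azetine with a group at position 4, the saturated carbon on nitrogen. At ωB97M-V/def2-TZVP//B3LYP-D3(BJ)/def2-SVP in the gas phase, all energies are electronic; a barrier counts from the minimum at the reactant end of the path. From 35.7 kcal/mol to 42.9 kcal/mol run the middle eight tenths of the card's barriers; the median of all is 39.2 kcal/mol. With each member left out in turn, the median of the others misses its barrier by 1.9 kcal/mol on the mean and comes within two kcal/mol for 68% of them. The card's estimate for this reaction, made without it, comes to 39.2 kcal/mol. Its calculated barrier is 37.2 kcal/mol. This barrier lies inside the span in which eight of ten of the card's barriers lie. The estimate missed by 2.0 kcal/mol, too high; that is about as large as the card's mean error of 1.9 kcal/mol. At the saddle point, for C3-C6 eight of ten of the card's reactions have 2.13 Å to 2.17 Å, the card estimates 2.16 Å, and the calculation gives 2.16 Å. By how far its bonds have changed, this is a central transition state.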